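`C=C/[CH:2]=[N+:8](/C)[O-:6].FC(F)(F)[C:3]1=[CH:9]CCC1`

I start with the groups. C2 carries a vinyl group and one hydrogen, and it is double-bonded to N8. N8 carries a methyl group and O6, and O6 bears the negative charge. In the other partner, C3 carries the trifluoromethyl group and C9 carries one hydrogen. C3 and C9 share a double bond inside a five-membered carbon ring. I write the step down: `C=C/[CH:2]=[N+:8](/C)[O-:6].FC(F)(F)[C:3]1=[CH:9]CCC1>>C=C[C@@H:2]1[N:8](C)[O:6][C@:3]2(C(F)(F)F)CCC[C@H:9]12`. C2-C9 forms. O6-C3 forms. C2-N8 drops to a single bond. C9-C3 drops to a single bond too. A new ring closes through C2, N8, O6, C3 and C9.

As drawn, from left to right, this step is a 1,3-dipolar cycloaddition of a nitrone to an alkene. The group on the reacting carbon of the ring sits under the dipole's middle atom, and the ring that holds the reacting double bond points away from that atom.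

What would a forecaster make of this? Several features should raise the barrier above that of a bare nitrone adding to a bare alkene. The trisubstituted alkene should be harder to approach. C3 should become a quaternary centre that holds the trifluoromethyl group. The vinyl group should give up part of its conjugation with the dipole at the transition state. For the overall change, the forecaster reasoned that a carbon-carbon pi bond and the pi system of the nitrone would become two sigma bonds. That exchange should release a lot of energy. The forecaster judged that the lost vinyl conjugation would temper the release. The fused bicyclic framework and the new quaternary centre should temper it further. The forecaster concluded that the step would be less downhill than for unhindered partners.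

Now I need a convention. I fix it: unless the sentence names something else, read every energy as electronic energy at ωB97M-V/def2-TZVP on geometries from B3LYP-D3(BJ)/def2-SVP in the gas phase and every barrier as measured from the separated molecules.

The calculation gives a barrier of 15.0 kcal/mol at ωB97M-V/def2-TZVP//B3LYP-D3(BJ)/def2-SVP in the gas phase, in electronic energy, above the separated molecules. For the barrier, the blind forecast of 19.0 kcal/mol for the barrier in electronic energy above the separated molecules at ωB97M-V/def2-TZVP//B3LYP-D3(BJ)/def2-SVP in the gas phase proved 4.0 kcal/mol too high.

I go through the kinds of energy one at a time. With the zero point included I get a barrier of 16.3 kcal/mol at ωB97M-V/def2-TZVP//B3LYP-D3(BJ)/def2-SVP in the gas phase, in electronic energy with zero-point energy, above the separated molecules. Enthalpy comes next, with a barrier of 15.6 kcal/mol at ωB97M-V/def2-TZVP//B3LYP-D3(BJ)/def2-SVP in the gas phase, in enthalpy, above the separated molecules. Then I take free energy and arrive at a barrier of 30.8 kcal/mol at ωB97M-V/def2-TZVP//B3LYP-D3(BJ)/def2-SVP in the gas phase, in free energy (harmonic, 1 atm), above the separated molecules.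

The low modes are next. Under Grimme's treatment each vibration's entropy lies between that of a harmonic oscillator and that of a free rotor, the softer the vibration the closer to the rotor, while zero-point energy and enthalpy stay harmonic. That treatment brings me to a barrier of 31.1 kcal/mol at ωB97M-V/def2-TZVP//B3LYP-D3(BJ)/def2-SVP in the gas phase, in free energy (low modes after Grimme, 1 atm), above the separated molecules. The last switch is the standard state, and there I have a barrier of 28.9 kcal/mol at ωB97M-V/def2-TZVP//B3LYP-D3(BJ)/def2-SVP in the gas phase, in free energy (harmonic, 1 M), above the separated molecules and a barrier of 29.2 kcal/mol at ωB97M-V/def2-TZVP//B3LYP-D3(BJ)/def2-SVP in the gas phase, in free energy (low modes after Grimme, 1 M), above the separated molecules.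

Now the zero of the count. I move it to the complex that the two partners form. From there I get a barrier of 21.7 kcal/mol at ωB97M-V/def2-TZVP//B3LYP-D3(BJ)/def2-SVP in the gas phase, in electronic energy, above the complex of the two partners. Staying at that zero, I also have a barrier of 26.6 kcal/mol at ωB97M-V/def2-TZVP//B3LYP-D3(BJ)/def2-SVP in the gas phase, in free energy (harmonic, 1 atm), above the complex of the two partners. The low-mode treatment there gives a barrier of 24.6 kcal/mol at ωB97M-V/def2-TZVP//B3LYP-D3(BJ)/def2-SVP in the gas phase, in free energy (low modes after Grimme, 1 atm), above the complex of the two partners.

Where does the step lead? The calculation shows a -33.9 kcal/mol reaction energy at ωB97M-V/def2-TZVP//B3LYP-D3(BJ)/def2-SVP in the gas phase, in electronic energy, between the separate, relaxed molecules of the two sides. I also find a -22.6 kcal/mol reaction energy at ωB97M-V/def2-TZVP//B3LYP-D3(BJ)/def2-SVP in the gas phase, in electronic energy, between the minima at the two ends of the path. I note a -13.9 kcal/mol reaction energy at B3LYP-D3(BJ)/def2-SVP in the gas phase, in electronic energy, between the minima at the two ends of the path. The blind forecast of -26.0 kcal/mol for the reaction energy in electronic energy between the separate, relaxed molecules of the two sides at ωB97M-V/def2-TZVP//B3LYP-D3(BJ)/def2-SVP in the gas phase proved 7.9 kcal/mol too high.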